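You have one molecule on the left and one on the right, and the groups on the two nitrogens can be read straight off them: `C[C:4](=O)[N:8](C)/[C:6](C)=[N:7]/c1cccc([N+](=O)[O-])c1>>C[C:4](=O)[N:7](c1cccc([N+](=O)[O-])c1)/[C:6](C)=[N:8]/C`. The step drawn here, read from left to right, is a 1,3-shift of an acyl group between the two nitrogens of an amidine.

Start with the reactant on the left. What sits on N8? Three neighbours, all on single bonds as drawn: the acetyl carbon C4, a methyl group and the amidine carbon C6. And on N7? Two neighbours: C6, joined to it by a double bond, and a phenyl ring that carries a nitro group in the meta position. What else does C6 bear? One methyl group, beside its two nitrogens. C4 bears a methyl group and a carbonyl oxygen, and N8 is its third neighbour. The only formal charges in the molecule stand in the nitro group, a plus on its nitrogen and a minus on one of its oxygens, and the molecule as a whole is neutral.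

Which bonds change? Four of them, all among the atoms C4, N7, N8 and C6. C4-N8 breaks and C4-N7 forms. N8-C6 rises to a double bond, and C6-N7 drops to a single bond.

What is new in the product on the right? The acetyl group now stands on N7, which also bears the nitrophenyl ring and C6. N8 now bears only its methyl group and C6. Every atom of the reactant is still there, and the product is an isomer of it.

Electronic energies in the gas phase, barriers from the reactant at its lowest located minimum; both levels on geometries from B3LYP-D3(BJ)/def2-SVP. The barrier of this step: 33.0 kcal/mol at M06-2X/def2-TZVP; 31.6 kcal/mol at ωB97M-V/def2-TZVP; the move, -1.4 kcal/mol. The class's own record, 30 steps computed alike: a median move of -1.8 kcal/mol, eight of ten from -2.0 kcal/mol to -1.3 kcal/mol: this step lies inside that span. For a next step of this class computed alike: add the class's median to the barrier at M06-2X/def2-TZVP and allow for 0.5 kcal/mol: so near the sum came to the barrier at ωB97M-V/def2-TZVP in eight of ten or more of these steps. Tried on this step: 31.2 kcal/mol expected, 31.6 kcal/mol found at ωB97M-V/def2-TZVP: off by 0.4 kcal/mol, inside the allowance.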